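What sits at the reacting atoms of this dienylketene, and which bonds change as it closes?

Start at the two ends of the open chain in `C[C:5](/[CH:9]=[C:2](/c1ccncc1)[CH:6]=[CH2:1])=[C:7]=O>>C[C:5]1=[CH:9][C:2](c2ccncc2)=[CH:6][CH2:1][C:7]1=O`: C7 is the ketene carbon, holding the oxygen and double-bonded to C5, and C1 is a methylene end, double-bonded to C6. The step drawn here, read from left to right, is a six-electron ring closure of a dienylketene to a cyclohexa-2,4-dienone.

Next to C7, C5 carries a methyl group. C6, next to C1, and C9, between C5 and C2, each carry one hydrogen. C2 carries a pyridine ring, joined through the ring carbon opposite the nitrogen. The one new bond is C7-C1, and it closes a six-membered ring of C7, C5, C9, C2, C6 and C1. C7-C5 drops to a single bond, C9-C2 drops to a single bond and C6-C1 drops to a single bond. C5-C9 rises to a double bond and C2-C6 rises to a double bond. The product is a ring ketone with C7 as its carbonyl carbon, and C1 is now a methylene group of the ring, between C6 and C7.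

Every barrier here is an electronic energy at B3LYP-D3(BJ)/def2-SVP; a barrier is counted from the minimum at the reactant end of the path; a solvent model enters by single points alone, on the geometries optimised in the gas phase. This step has a barrier of 6.3 kcal/mol in the gas phase and one of 5.8 kcal/mol in a conductor-like polarizable continuum model of acetonitrile: a change of -0.5 kcal/mol. In the class as counted, 67 steps, the shifts centre on a median of -0.4 kcal/mol, with eight of ten inside -0.5 kcal/mol to -0.1 kcal/mol; this step belongs to those counted and lies at the lower edge of that span. When a further step of the class is taken up, take 0.4 kcal/mol off its barrier in the gas phase to estimate the one in the conductor-like model of acetonitrile; the margin that goes with the estimate is 0.3 kcal/mol, the farthest that the span runs from its median; such a margin leaves the continuum model's own error aside; more than half of the median shift is margin here (0.3 kcal/mol of 0.4 kcal/mol): the direction carries to a further step, the size much less so. On the present step 6.3 kcal/mol less 0.4 kcal/mol comes out at 5.9 kcal/mol; the barrier computed in the conductor-like model of acetonitrile is 5.8 kcal/mol; the two lie 0.1 kcal/mol apart, inside the margin; the barrier in the gas phase, left as it is, lies 0.5 kcal/mol from the value computed in the conductor-like model of acetonitrile.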